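`N#Cc1cccc([C@:9]2(C(F)(F)F)[CH2:8][C:5](=O)[O:7]2)c1`

What happens to C8-C5, C9-O7, C8-C9 and O7-C5 when `N#Cc1cccc([C@:9]2(C(F)(F)F)[CH2:8][C:5](=O)[O:7]2)c1>>N#Cc1cccc([C:9](C(F)(F)F)=[CH2:8])c1.O=[C:5]=[O:7]` is read from left to right?

The step drawn here, read from left to right, is a loss of carbon dioxide from a beta-lactone ([2+2] cycloreversion to an alkene).

Begin with the bonds that are lost: C8-C5 breaks, and C9-O7 breaks. No bond forms here between atoms that were unconnected in the reactant. The other two bonds already exist as single bonds: C8-C9 rises to a double bond, and O7-C5 rises to a double bond.

All four bonds belong to the one four-membered ring of the reactant, `N#Cc1cccc([C@:9]2(C(F)(F)F)[CH2:8][C:5](=O)[O:7]2)c1`. Going round that ring, C9 is joined to C8, C8 to C5, C5 to O7 and O7 back to C9.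

Now take the ring atoms one at a time. C9 bears no hydrogen: beyond its ring bonds to C8 and O7, it carries a trifluoromethyl group and an aryl ring, and it is a stereocentre as drawn. That aryl ring is a benzene ring with a cyano group meta to C9. C8 is a methylene carbon with two hydrogens and no other substituent. C5 is a carbonyl carbon, with a double bond to an oxygen outside the ring. O7 is the ring oxygen and is bonded only to C5 and C9. None of the bonds to the trifluoromethyl group, the aryl ring or the cyano group is among those that change.

The ring is gone in the products, and two molecules stand in its place. The alkene `[CH2:8]=[C:9](c1cccc(C#N)c1)C(F)(F)F` has the new C8-C9 double bond, with C8 as a methylene end and C9 bearing the trifluoromethyl group and the aryl ring, no longer a stereocentre. In carbon dioxide, `O=[C:5]=[O:7]`, C5 has double bonds to O7 and to the carbonyl oxygen.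

B3LYP-D3(BJ)/def2-SVP, gas phase, for energies, geometries and harmonic frequencies alike; in this class one molecule passes through the saddle point, and both barriers count from the reactant at its lowest located minimum.

Zero-point energy is what a molecule's vibrations keep at absolute zero; a barrier takes in its change from starting point to saddle point.

The barrier goes from 39.7 kcal/mol in electronic energy to 37.5 kcal/mol with zero-point energy: by -2.2 kcal/mol.

In the 170 reactions counted for this class the median correction is -2.4 kcal/mol, four in five from -2.8 kcal/mol to -2.0 kcal/mol.

Among these reactions a correction of -2.4 kcal/mol brought the electronic barrier to the one with zero-point energy, within a margin of 0.4 kcal/mol, in at least four cases in five.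

39.7 kcal/mol less 2.4 kcal/mol leaves 37.3 kcal/mol; computed: 37.5 kcal/mol; the gap, 0.2 kcal/mol, lies inside the margin. With the geometries unchanged, a better level, ωB97M-V/def2-TZVP, gives this step an electronic barrier of 47.4 kcal/mol.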